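Which groups sit on the reacting atoms of `CC[C:1]#[N+:2][N-:9]C.C/[CH:8]=[CH:6]\OC(F)(F)F>>CC[C:1]1=[N:2][N:9](C)[C@@H:6](OC(F)(F)F)[C@H:8]1C`? C1 carries an ethyl group and is triply bonded to N2, N2 is joined to N9, and N9 carries a methyl group. In the cis alkene, C8 carries a methyl group and C6 a trifluoromethoxy group. The step drawn here, read from left to right, is a 1,3-dipolar cycloaddition of a nitrile imine to an alkene. C1-C8 and N9-C6 are the new bonds, C1-N2 drops from a triple to a double bond, and C8-C6 drops to a single bond. The drawn product closes a ring of five atoms: C1, N2, N9, C6 and C8.

What could these groups do to the climb? The forecaster reasoned that alkyl groups on both ends of the dipole would keep its frontier orbital high and leave the alkene as the electrophilic partner. It reasoned that the oxygen on C6 would donate weakly and that the trifluoromethyl group would pull that donation back. The alkene should then be fairly ordinary and only mildly activated. The forecaster judged that the cis substituents and the groups on C1 and N9 would add some cost. The barrier was expected to lie somewhat above that of an unhindered terminal alkene.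

And the far end of the path? The forecaster pictured a bent, charge-separated dipole and a carbon-carbon pi bond giving way to two new single bonds in a five-membered ring with its carbon-nitrogen double bond kept. It thought the weak donor would change little, and it expected the step to run strongly downhill.

What must be fixed before any energy can be quoted? The setting, unless another is named: electronic energy, ωB97M-V/def2-TZVP//B3LYP-D3(BJ)/def2-SVP, the gas phase, with a barrier measured from the separated molecules.

How high, then, is the saddle point? The calculation gives a barrier that comes to 7.3 kcal/mol above the separated molecules, in electronic energy at ωB97M-V/def2-TZVP//B3LYP-D3(BJ)/def2-SVP in the gas phase. As for that climb, the blind forecast of 12.0 kcal/mol for the barrier in electronic energy above the separated molecules at ωB97M-V/def2-TZVP//B3LYP-D3(BJ)/def2-SVP in the gas phase lies 4.7 kcal/mol over the calculated value.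

But which barrier is meant? What of zero-point motion? Here the calculation arrives at a barrier that comes to 8.2 kcal/mol above the separated molecules, in electronic energy with zero-point energy at ωB97M-V/def2-TZVP//B3LYP-D3(BJ)/def2-SVP in the gas phase. The enthalpy of activation is the heat needed, at constant pressure, to bring the separated molecules to the transition state. Its value is a barrier that comes to 7.8 kcal/mol above the separated molecules, in enthalpy at ωB97M-V/def2-TZVP//B3LYP-D3(BJ)/def2-SVP in the gas phase.

And free energy? The climb now stands at a barrier that comes to 21.5 kcal/mol above the separated molecules, in free energy (harmonic, 1 atm) at ωB97M-V/def2-TZVP//B3LYP-D3(BJ)/def2-SVP in the gas phase. The barrier, counted from the separated molecules, rises by 14.2 kcal/mol when free energy (harmonic, 1 atm) takes the place of electronic energy at B3LYP-D3(BJ)/def2-SVP in the gas phase. Is that figure at the mercy of the low modes? Their other treatment yields a barrier that comes to 22.2 kcal/mol above the separated molecules, in free energy (low modes after Grimme, 1 atm) at ωB97M-V/def2-TZVP//B3LYP-D3(BJ)/def2-SVP in the gas phase.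

The standard state remains to be checked. The harmonic treatment there comes to a barrier that comes to 19.6 kcal/mol above the separated molecules, in free energy (harmonic, 1 M) at ωB97M-V/def2-TZVP//B3LYP-D3(BJ)/def2-SVP in the gas phase. The low-mode treatment there gives a barrier that comes to 20.3 kcal/mol above the separated molecules, in free energy (low modes after Grimme, 1 M) at ωB97M-V/def2-TZVP//B3LYP-D3(BJ)/def2-SVP in the gas phase.

Where does the step lead? The computed path ends with a -72.2 kcal/mol reaction energy between the minima at the two ends of the path, in electronic energy at ωB97M-V/def2-TZVP//B3LYP-D3(BJ)/def2-SVP in the gas phase. The geometry calculation has a -65.3 kcal/mol reaction energy between the minima at the two ends of the path, in electronic energy at B3LYP-D3(BJ)/def2-SVP in the gas phase. The separated molecules show a -75.6 kcal/mol reaction energy between the separate, relaxed molecules of the two sides, in electronic energy at ωB97M-V/def2-TZVP//B3LYP-D3(BJ)/def2-SVP in the gas phase. The blind forecast of -50.0 kcal/mol for the reaction energy in electronic energy between the separate, relaxed molecules of the two sides at ωB97M-V/def2-TZVP//B3LYP-D3(BJ)/def2-SVP in the gas phase lies 25.6 kcal/mol over the calculated value.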